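Let us start with what we can read off the board. In `O=[C:9]=[CH:5]Cl` a chlorine and one hydrogen sit on C5, and C5 is doubly bonded to C9. C9 carries nothing beyond C5 and its own doubly bonded oxygen. In `CC(C)[CH:3]=[O:2]` an isopropyl group and one hydrogen sit on C3, and C3 is doubly bonded to O2. The isopropyl group branches at the carbon attached to C3. Neither starting molecule holds a ring.

Now we draw the change, `O=[C:9]=[CH:5]Cl.CC(C)[CH:3]=[O:2]>>CC(C)[C@H:3]1[C@@H:5](Cl)[C:9](=O)[O:2]1`. C5-C3 forms and C9-O2 forms. C5-C9 drops to a single bond, and C3-O2 drops to a single bond. What comes out is a lactone with a four-membered ring. We walk round that ring and meet C3, C5, C9 and O2. C9 keeps its own oxygen as the carbonyl of the lactone. C5 ends up with chlorine, hydrogen, C3 and C9 as neighbours. C3 ends up with the isopropyl group, hydrogen, O2 and C5. Each of these two carbons now has four different groups around it.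

Here is the fork. The two paths make the same two bonds and change the same two others. What could tell them apart? Only the relative configuration at C3 and C5. One path ends in the cis lactone, `CC(C)[C@@H]1OC(=O)[C@@H]1Cl`, and the other in the trans lactone, `CC(C)[C@H]1OC(=O)[C@@H]1Cl`.

The forecaster pictured the isopropyl group and the chlorine on the same side of the ring in the cis lactone and on opposite sides in the trans lactone. The forecaster reasoned that the two groups would be pushed toward each other on the cis lactone path as C5-C3 formed. It thought that the trans arrangement would place them apart. The forecaster expected that this repulsion would outweigh everything else and that the trans lactone path would have the lower barrier.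

Now we turn to the calculation, where energies are given in electronic energy at ωB97M-V/def2-TZVP//B3LYP-D3(BJ)/def2-SVP in the gas phase, unless something else is named, and a barrier is counted from the separated molecules. The blind forecast that the trans lactone path would have the lower barrier does not hold: the barrier in electronic energy above the separated molecules at ωB97M-V/def2-TZVP//B3LYP-D3(BJ)/def2-SVP in the gas phase on the cis lactone path, 17.0 kcal/mol, and that on the trans lactone path, 16.4 kcal/mol, are about the same. Side by side, the barrier in electronic energy above the separated molecules at ωB97M-V/def2-TZVP//B3LYP-D3(BJ)/def2-SVP in the gas phase of the trans lactone path and that of the cis lactone path lie 0.6 kcal/mol apart, which counts as about the same. In the calculation, the trans lactone path and the cis lactone path lie too close to name a winner.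

Next we look at the other end of each path, the two lactones on the board. There, the reaction energy in electronic energy between the separate, relaxed molecules of the two sides at ωB97M-V/def2-TZVP//B3LYP-D3(BJ)/def2-SVP in the gas phase on the cis lactone path, -38.5 kcal/mol, and that on the trans lactone path, -39.1 kcal/mol, are about the same.

Then we go back to the transition states and ask what the bonds are doing at that point. We need a yardstick for this, and here bond orders are Wiberg bond orders in the IAO basis, at B3LYP-D3(BJ)/def2-SVP. As for the position along each path, the transition state is early in both paths. We write down what the two paths share: the two paths are about the same in the mean share of their change in bond order that the two forming bonds have made and the share of its change in bond order that C5-C3 has made, all at the transition state. Where do the two transition states differ? The bond to watch now is C9-O2, and here the share of its change in bond order that C9-O2 has made at the transition state of the trans lactone path, 45%, is larger than that at the transition state of the cis lactone path, 37%. Next on the board is the pair of forming bonds as a unit, where the synchronicity at the transition state of the trans lactone path, 0.73, is smaller than that at the transition state of the cis lactone path, 0.83.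

We also write down a second pair of barriers: the barrier in electronic energy above the separated molecules at B3LYP-D3(BJ)/def2-SVP in the gas phase on the cis lactone path, 13.3 kcal/mol, and that on the trans lactone path, 12.5 kcal/mol, are about the same.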